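The forecaster had before it the two reactants, `C[C:7](C)=[CH2:1]` and `N=[C:4]=[O:2]`, the product `[H]/N=[C:4]1/[O:2][CH2:1][C:7]1(C)C`, and the list of bonds that change. It had no geometry of the saddle point, no bond order and no energy. From the drawn structures the bookkeeping is plain. C7 carries two methyl groups and C1 is the methylene end of the alkene. C4 is the central carbon of the second reactant, bonded to nitrogen on one side and to O2 on the other. C7-C4 forms and C1-O2 forms, so a ring of four atoms closes. C7-C1 drops to a single bond, and C4-O2 drops to a single bond. The carbon-nitrogen double bond stays outside the ring.

The forecaster reasoned that a four-membered closure between an alkene and a cumulated system would be poorly set up for a flat approach, so that the two reactants would have to twist toward one another. On the barrier it expected a costly transition state. The forecaster argued that C7 would be the carbon best able to hold positive charge, and that its bonding to C4 should leave charge separation with only a limited role in helping the transition state. The forecaster held that the methyl groups and the imine nitrogen would not change the barrier's character. For the geometry it expected C7-C4 to be the more developed of the two new bonds, with both expected to stand above their final lengths. The forecaster judged that the transition state should be central, with both new bonds expected to be incompletely made.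

What does the saddle point look like? The calculation gives lengths of 1.85 Å for C7-C4 and 2.07 Å for C1-O2 at the transition state. For what comes next, by bond order is meant the Wiberg bond order in the IAO basis, by charge the IAO charge, at B3LYP-D3(BJ)/def2-SVP on the data set's geometries. The calculation assigns the two new bonds a C7-C4 bond order of 0.49 at the transition state and a C1-O2 bond order of 0.26. The two bonds that give up order show a C7-C1 bond order of 1.26 and a C4-O2 bond order of 1.41. On how much of its change each new bond has made: C7-C4 stands at 52% of its change in bond order, and C1-O2 stands at 28% of its change in bond order. On the pair as a whole, on average the two forming bonds stand at 40% of their change in bond order. The charges on the heteroatom side of the ring come out as 0.45 e on C4 and -0.50 e on O2. The two alkene carbons carry -0.07 e on C7 and -0.04 e on C1.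

How high does this structure stand? A word on convention: energies are given in electronic energy at B3LYP-D3/TZVP in the gas phase, unless something else is named, and a barrier is counted from the separate reactants, each as the data set optimised it on its own. The energies are the RGD1 data set's own, at B3LYP-D3/TZVP; the set assigned the saddle point to this reaction with a trained classifier and reports no path followed from it at a DFT level; bond orders and charges are ours, at B3LYP-D3(BJ)/def2-SVP on the data set's geometries. For the forward direction the calculation gives a 58.0 kcal/mol barrier in electronic energy at B3LYP-D3/TZVP in the gas phase (above the separate reactants, each as the data set optimised it on its own). Between the two sides it gives a reaction energy of 12.3 kcal/mol in electronic energy at B3LYP-D3/TZVP in the gas phase (between the molecules of the two sides, each as the data set optimised it on its own). For the way back it gives a 45.7 kcal/mol reverse barrier in electronic energy at B3LYP-D3/TZVP in the gas phase (above the product as the data set optimised it on its own).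

The verdicts can now be taken item by item. On the carbon-carbon distance, the blind forecast of 2.05 Å for C7-C4 at the transition state came out 0.20 Å too long. On the carbon-oxygen distance, the forecast of 2.15 Å for C1-O2 came out 0.08 Å too long, which counts as a hit. On where the saddle point stands between the two sides, the blind forecast that the transition state would be central does not hold: the saddle point is early. On the height, the blind forecast of 38.0 kcal/mol for the barrier in electronic energy at B3LYP-D3/TZVP in the gas phase (above the separate reactants, each as the data set optimised it on its own) came out 20.0 kcal/mol too low.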